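Where between reactant and product does the transition state of the step below lie, and what does it cost to reach it?

The step as drawn is `C[C:9]#[N+:6][C-:1](c1cccc(C#N)c1)[CH:8]=[CH2:5]>>C[C:9]1=[N:6][C:1](c2cccc(C#N)c2)=[CH:8][CH2:5]1`.

As drawn, from left to right, this step is a 1,5-electrocyclisation of a C-vinyl nitrile ylide.

In the reactant, C9 carries the methyl group and is triply bonded to N6, which bears a formal positive charge. N6 is singly bonded to C1, which bears a formal negative charge. C1 also holds an aryl ring with a cyano group meta to C1, and a vinyl group made up of C8 and its methylene end C5.

The drawing demands the following. C9-C5 forms, and it is the one new bond. C8-C5 drops to a single bond, and C1-C8 rises to a double bond. C9-N6 is drawn triple on the left and double on the right, while C1-N6 is drawn single on both sides. The product holds a five-membered ring.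

Three questions are open. How long is the new bond at the transition state, how far has it come, and what has happened to the bonds around it?

Charges are IAO charges and bond orders are Wiberg bond orders in the IAO basis, at B3LYP-D3(BJ)/def2-SVP. The optimised saddle structure has C9-C5 measuring 2.42 Å at the transition state, against C9-C5 measuring 1.51 Å at the product end of the path. C9-C5 has made 24% of its change in bond order at the transition state. The bond orders of the atoms in the chain are C9-C5 with a bond order of 0.30, C8-C5 with a bond order of 1.60 and C1-C8 with a bond order of 1.29. For the links at nitrogen, the calculation has C1-N6 with a bond order of 1.30 and C9-N6 with a bond order of 1.96.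

Has charge moved on the two atoms that join? They start with a charge of -0.31 e on C5 at the reactant end of the path and a charge of 0.02 e on C9. Then come a charge of -0.32 e on C5 at the transition state and a charge of 0.09 e on C9.

This places the saddle point on the path: the transition state is early. The path has a single stage.

How high is the barrier, and where does the step end? Barriers are counted from the minimum at the reactant end of the path; unless something else is named they are given in free energy (low modes after Grimme, 1 atm), in the gas phase, at B3LYP-D3(BJ)/def2-TZVP//B3LYP-D3(BJ)/def2-SVP. The climb comes out as a barrier in free energy (low modes after Grimme, 1 atm) above the minimum at the reactant end of the path at B3LYP-D3(BJ)/def2-TZVP//B3LYP-D3(BJ)/def2-SVP in the gas phase that comes to 11.2 kcal/mol. The step ends with a -38.6 kcal/mol reaction energy in free energy (low modes after Grimme, 1 atm) between the minima at the two ends of the path at B3LYP-D3(BJ)/def2-TZVP//B3LYP-D3(BJ)/def2-SVP in the gas phase. For steps of this kind the more reliable ωB97M-V/def2-TZVP puts the reaction energy about 10 kcal/mol lower than B3LYP-D3(BJ)/def2-TZVP does, which would make it about -49 kcal/mol in free energy for this step.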